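Notes to self, one peracid step. The forecaster saw the structures, the bonds that change, the level and the medium, and it saw no number from the calculation. The reaction as drawn: `O=[S:8]1CCCC1.Clc1ccc([C:3](=[O:5])[O:6][OH:7])cc1>>O=[S:8]1(=[O:7])CCCC1.Clc1ccc([C:3]([OH:5])=[O:6])cc1`. As drawn, from left to right, this step is an oxidation of a sulfoxide to a sulfone by a peracid. Partner A is `O=[S:8]1CCCC1`, which bears S8, and partner B is `[O:5]=[C:3]([O:6][OH:7])c1ccc(Cl)cc1`, which bears H7, C3, O5, O6 and O7.

Reading the drawing: partner A is a five-membered ring of four carbons and one sulfur, and that sulfur carries one oxygen. In partner B the chain runs from C3 through O6 to O7, and H7 sits on O7. C3 also carries O5 as a carbonyl oxygen, and the aryl ring on C3 has a chlorine at the opposite position. To get from left to right, O7 has to leave O6 and end up on S8, and H7 has to move from O7 to O5. So two bonds form, S8-O7 and H7-O5, and two break, O7-H7 and O7-O6. On the acid side, C3-O5 drops to a single bond and O6-C3 rises to a double bond. The ring of partner A stays intact and its sulfur ends with two oxygens.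

The forecaster pictured S8 attacking O7 along the peroxide axis, with O7-O6 lengthening and H7 sliding across to O5. It reasoned that the sulfur of a sulfoxide would be a poor nucleophile because it already bears an oxygen, and it judged that this would push the barrier up. The forecaster thought that the chlorine would make O7 more electrophilic and lower the barrier a little. The forecaster inferred one barrier estimate from these effects. It expected O7-O6 to be stretched but still unbroken at the transition state. It reasoned that H7 would still sit mostly on O7 with a partial bond to O5, since the proton transfer should lag behind the heavy atoms. It concluded that the transition state should lie roughly midway between the complex and the products.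

Now to the calculation. The level is B3LYP-D3(BJ)/def2-TZVP//B3LYP-D3(BJ)/def2-SVP in the gas phase and the energies are given in free energy (low modes after Grimme, 1 atm), unless something else is named; a barrier is counted from the complex of the two partners. The frontier orbitals of the two partners come in here: the computed picture has the HOMO of partner A at -6.0 eV at B3LYP-D3(BJ)/def2-SVP and the LUMO of partner B at -2.1 eV at B3LYP-D3(BJ)/def2-SVP. The gap from the HOMO of partner A to the LUMO of partner B at B3LYP-D3(BJ)/def2-SVP, 3.9 eV, is smaller than the gap from the HOMO of partner B to the LUMO of partner A at B3LYP-D3(BJ)/def2-SVP, 8.0 eV.

How high is the climb? On the geometries optimised at B3LYP-D3(BJ)/def2-SVP, the saddle point's and those of the minima on both sides, the barrier in free energy (low modes after Grimme, 1 atm) above the complex of the two partners in the gas phase comes to 13.0 kcal/mol at B3LYP-D3(BJ)/def2-SVP, 11.0 kcal/mol at B3LYP/6-31G(d), 14.5 kcal/mol at PBE0-D3(BJ)/def2-TZVP, 22.1 kcal/mol at ωB97M-V/def2-TZVP and 11.4 kcal/mol at B3LYP-D3(BJ)/def2-TZVP. The blind forecast of 18.0 kcal/mol for the barrier in free energy (low modes after Grimme, 1 atm) above the complex of the two partners at B3LYP-D3(BJ)/def2-TZVP//B3LYP-D3(BJ)/def2-SVP in the gas phase was 6.6 kcal/mol too high. Over the whole step the calculation has a -73.6 kcal/mol reaction energy in free energy (low modes after Grimme, 1 atm) between the minima at the two ends of the path at B3LYP-D3(BJ)/def2-TZVP//B3LYP-D3(BJ)/def2-SVP in the gas phase.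

Then the saddle point itself, which carries a single imaginary frequency of 342i cm-1. For the peroxide link the optimised structures have an O7-O6 distance of 1.43 Å at the reactant end of the path and an O7-O6 distance of 1.78 Å at the transition state. The forecast of 1.88 Å for O7-O6 was 0.10 Å too long, which counts as a hit. On the receiving side of the proton, O5 faces H7 across an H7-O5 distance of 1.69 Å. The forecast of 1.55 Å for H7-O5 was 0.14 Å too short. The old bond of the proton shows an O7-H7 distance of 0.99 Å at the reactant end of the path and an O7-H7 distance of 1.00 Å at the transition state. Sulfur and oxygen meet at an S8-O7 distance of 2.13 Å, on the way to an S8-O7 distance of 1.48 Å at the product end of the path.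

In the motion across the saddle, of the stretching of the four forming and breaking bonds in the imaginary mode, O7-O6 makes up 52%, and of the stretching of the four forming and breaking bonds in the imaginary mode, S8-O7 makes up 45%.

The bond orders are of Wiberg's kind, in the IAO basis and the charges are IAO charges, at B3LYP-D3(BJ)/def2-SVP. On the acid side the saddle point carries a bond order of 1.26 for O6-C3 at the transition state and a bond order of 1.59 for C3-O5. Between the partners, partner A has given up 0.40 e of charge at the transition state. Along the path the bonds change in one stage, and along the path O7-O6 changes before S8-O7. How far has each bond come? O7-O6 stands at 46% of its change in bond order at the transition state, and S8-O7 stands at 29% of its change in bond order. For the proton, H7-O5 stands at 8% of its change in bond order, and O7-H7 stands at 6% of its change in bond order. On average the four forming and breaking bonds stand at 22% of their change in bond order. The blind forecast that the transition state would be central does not hold: this is an early transition state.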